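`[Rh+2:3]<-1<-2<-3<-4(<-[n:6]5c6ccc(cc6ccc5-c5occ[cH:4]5)OC)(<-[cH-]5[cH]1[cH]4[cH]3[cH]52)[O:5]C(C)=[O:2]`

Start with what stays put on both sides of this step: N6 of the quinoline stays on Rh3, the methoxy group stays on its ring, and the furan stays attached at the carbon beside N6. You asked which bonds change, and here is the step: `[Rh+2:3]<-1<-2<-3<-4(<-[n:6]5c6ccc(cc6ccc5-c5occ[cH:4]5)OC)(<-[cH-]5[cH]1[cH]4[cH]3[cH]52)[O:5]C(C)=[O:2]>>[Rh+2:3]<-1<-2<-3<-4<-5(<-[O:5]=C([OH:2])C)(<-[cH]6[cH]4[cH-]3[cH]2[cH]16)[c:4]1ccoc1-c1[n:6]5c2c(cc1)cc(cc2)OC`. In the drawing Rh3-C4 and H4-O2 form while C4-H4 breaks. What happens here is a carbon-hydrogen cleavage at rhodium in which a bound carboxylate takes the hydrogen. An arrow marks a ligand atom that lends electrons to the metal, and arrows from neighbouring carbons stand together for one side-on hold. Geometries and energies were computed with OrbMol v2, which is a neural network potential. The ligands on Rh3 at the start include cyclopentadienyl and acetate. At the start C4 is within reach of Rh3, a contact that is not drawn. The whole is a cation with one charge, taken without a counterion. The start is the form with one arm of the carboxylate free, and the cost of getting there from the chelate is not counted.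

The forecaster had the drawing, the type of step and a note on the start, and no number. It took N6 as an anchor already on the metal and C4 as already brought up to it, with most of the cost of that approach paid in the starting minimum, and it saw free O2 reaching H4 through a compact ring. It reasoned that the positive charge made the metal hungry for electrons and acidified the held carbon-hydrogen bond, that the electron-rich furan eased the charge building at C4, and that a plain cyclopentadienyl ring, giving less than a fully methylated one, helped further. Against that it set the strain of closing a chelate ring in which furan and quinoline had to lie nearly flat, and it settled on a modest barrier. It judged the step mildly downhill, with a strong rhodium-aryl bond gained and the acetic acid still held through its carbonyl oxygen, its new hydroxyl group probably near the metallated ring. For the saddle point it pictured a late metal-carbon bond, with the link from Rh3 to C4 nearly formed, the proton in mid-transfer and the bond from C4 to H4 well stretched.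

Now the calculation. OrbMol v2 was fitted to ωB97M-V/def2-TZVPD; a small network taught at that level on similar steps corrected the electronic energies. Take the energies first. The scale is gas-phase electronic energy, from the first minimum. The path climbs an 8.9 kcal/mol barrier. The path started from one initial conformer. For the barrier the guess was 10.0 kcal/mol, 1.1 kcal/mol too high. Electronic energies hold no zero-point energy, while a hydrogen moves in this step. The second minimum sits 8.3 kcal/mol below the first, and that leaves an activation barrier of 17.2 kcal/mol for the way back. The guess for end minus start, -6.0 kcal/mol, ended up 2.3 kcal/mol too high.

Turn next to the geometry. Rh3-C4 passes from 2.45 Å in the first minimum to 2.18 Å in the transition structure and to 2.02 Å in the second minimum. On Rh3-C4 in the transition structure the forecaster named 2.21 Å, which is 0.03 Å too long. C4-H4 runs from 1.08 Å in the first minimum to 1.28 Å at the saddle point. The guess of 1.35 Å for C4-H4 at the saddle point came out 0.07 Å too long. At the transition state H4-O2 is 1.35 Å, in the second minimum 0.98 Å. The angle C4-H4-O2 measures 173° in the transition state. Rh3-O5 is 2.03 Å in the first minimum, 2.07 Å in the transition state and 2.14 Å in the second minimum. The angle O5-Rh3-C4 is 97° at the saddle, and the angle N6-Rh3-C4 is 79° in the transition structure and 79° in the second minimum.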